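`C/[N:5]=[N+:4](\C)[N-:1]c1cccc(F)c1.C[C:3]#[CH:7]>>C[N:5]1[N:4](C)[N:1](c2cccc(F)c2)[C:3](C)=[CH:7]1`

`C/[N:5]=[N+:4](\C)[N-:1]c1cccc(F)c1.FC(F)(F)[C:3]#[CH:7]>>C[N:5]1[N:4](C)[N:1](c2cccc(F)c2)[C:3](C(F)(F)F)=[CH:7]1`

As drawn, from left to right, either reaction is a 1,3-dipolar cycloaddition of an azimine to an alkyne.

The single change between the two structures is the group on C3: a methyl group in the methyl member, a trifluoromethyl group in the trifluoromethyl member. Everything else is drawn alike. The azimine is the same molecule in both reactions, an open chain of three nitrogens: N5, N4 and N1. N5 carries a methyl group and is double-bonded to N4. N4 carries a second methyl group and the formal plus charge. N1 carries the formal minus charge and a phenyl ring with a fluorine in the meta position. The alkyne is terminal: C7 bears a hydrogen, and C3 bears the group that is changed.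

In both reactions two bonds form, N5-C7 and N1-C3, joining the ends of the nitrogen chain to the two alkyne carbons. No bond breaks as drawn. N5-N4 drops to a single bond, and C7-C3 drops to a double bond. The changed group sits directly on a reacting atom: C3 is the carbon of the new bond N1-C3. Each product is a neutral ring of five atoms, N5, N4, N1, C3 and C7, with methyl groups on N5 and N4, the fluorophenyl ring on N1 and the hydrogen on C7.

The two barriers have the same kind of zero: the separated molecules; no lower barrier is named where the two lie within 1.0 kcal/mol; the energies at both levels rest on the geometries optimised at B3LYP-D3(BJ)/def2-SVP; all barriers here are electronic energies in the gas phase.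

The methyl member comes to a barrier of 20.0 kcal/mol at B3LYP/def2-SVP, the trifluoromethyl member to one of 12.2 kcal/mol; the trifluoromethyl member's is the lower by 7.8 kcal/mol.

The barriers at B3LYP-D3(BJ)/def2-SVP are 11.7 kcal/mol for the methyl member and 4.1 kcal/mol for the trifluoromethyl member: the trifluoromethyl member has the lower barrier, by 7.6 kcal/mol.

The methyl member's barrier moves by -8.3 kcal/mol from B3LYP/def2-SVP to B3LYP-D3(BJ)/def2-SVP, the trifluoromethyl member's by -8.1 kcal/mol; taken as the trifluoromethyl member's barrier less the methyl member's, the gap is -7.8 kcal/mol at B3LYP/def2-SVP and -7.6 kcal/mol at B3LYP-D3(BJ)/def2-SVP, a move of 0.2 kcal/mol.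

Across 354 counted pairs of 297 reactions in this class, a barrier's move has a median size of 8.6 kcal/mol, a gap's move one of 0.4 kcal/mol, and eight of ten gaps move by no more than 0.8 kcal/mol; where the gap is called at B3LYP/def2-SVP, in 214 pairs, the order holds at B3LYP-D3(BJ)/def2-SVP in 196, turns in 2 and is too close to call in 16; this pair is among those counted.

As for a further pair of this class, the gap at B3LYP/def2-SVP stands for the gap at B3LYP-D3(BJ)/def2-SVP, give or take 0.8 kcal/mol in eight cases of ten; a single barrier is another matter: its median move, 8.6 kcal/mol, is at least twice the gap's, 0.4 kcal/mol; how true either level is lies outside these numbers.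

The gap of this pair moves by 0.2 kcal/mol, which lies within the 0.8 kcal/mol that covers eight cases of ten; and the order stands: the lower barrier is the trifluoromethyl member's at B3LYP/def2-SVP and at B3LYP-D3(BJ)/def2-SVP.

How often such an estimate holds was counted on some computed cases of the class; for further cases it may hold less often.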